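`COC(=O)c1ccc([C@@H:6]2[CH:1]=[CH:4][CH2:5][S@@:3](=O)[O:8]2)cc1`

The ring of atoms where the bonds change has six members in the sultine: C6, C1, C4, C5, S3 and O8, closing back on C6. The reaction as drawn: `COC(=O)c1ccc([C@@H:6]2[CH:1]=[CH:4][CH2:5][S@@:3](=O)[O:8]2)cc1>>COC(=O)c1ccc(/[CH:6]=[CH:1]\[CH:4]=[CH2:5])cc1.O=[S:3]=[O:8]`. The step drawn here, read from left to right, is a retro-hetero-Diels-Alder loss of sulfur dioxide from a sultine to a diene.

Left side, one molecule, `COC(=O)c1ccc([C@@H:6]2[CH:1]=[CH:4][CH2:5][S@@:3](=O)[O:8]2)cc1`. The ring's one carbon-carbon double bond is C1-C4, and C5 is a methylene. S3 carries a second oxygen outside the ring. C6 carries a hydrogen and a benzene ring, and that benzene ring has a methyl ester group para to C6. Both C6 and S3 are drawn as stereocentres.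

Right side, two molecules: the diene `[CH2:5]=[CH:4]/[CH:1]=[CH:6]\c1ccc(C(=O)OC)cc1` and sulfur dioxide `O=[S:3]=[O:8]`. The sulfur dioxide takes S3 and O8 along with the outer oxygen. The diene is an open chain of C6, C1, C4 and C5, with the benzene ring on C6 and a methylene end at C5.

Gone on the product side: C5-S3 and C6-O8. Two bonds break, and no new pair of atoms gets bonded. C5-C4 rises to a double bond. C1-C6 rises to a double bond as well, drawn with the benzene ring and C4 cis across it. C4-C1 drops to a single bond. O8-S3 rises to a double bond. Neither C6 nor S3 is a stereocentre on the product side.

In this class one molecule becomes two; everything here is at B3LYP-D3(BJ)/def2-SVP in the gas phase, the geometries and harmonic frequencies too; a reaction energy here is the product side's energy less the reactant side's, taken between the separate, relaxed molecules of the two sides; free energies are for ideal gases at 298.15 K, each species at 1 atm. This step's reaction energy is 12.1 kcal/mol in electronic energy and -3.2 kcal/mol in free energy: a correction of -15.3 kcal/mol. The entropy term alone comes to -13.3 kcal/mol: two molecules move and turn freely where one did, and what was vibration is now free motion; beside the entropy term stands -2.0 kcal/mol of zero-point energy and thermal enthalpy. For the 8,144 computed steps of whatever class in which one molecule becomes two, the largest with 24 non-hydrogen atoms, the middle one of the corrections is -15.1 kcal/mol; four in five stay between -17.1 kcal/mol and -13.3 kcal/mol; without a class to go by, the estimate is the electronic reaction energy less 15.1 kcal/mol, give or take 2.0 kcal/mol. That margin comes from the steps counted, most of which lose a small molecule, and does not hold for every class: many steps that split a molecule take off about 18 kcal/mol. Set apart as this class, 326 counted steps show a median correction of -16.3 kcal/mol, with -17.0 kcal/mol to -15.7 kcal/mol for four in five; this step's own correction lies over that range. To estimate the reaction energy in free energy of a further step of this class, take 16.3 kcal/mol off its electronic reaction energy and allow 0.7 kcal/mol, as far as that range reaches from the median; the two margins come from how far the corrections scatter; the error of the level itself is in neither. Worked on this step, the rule by the count of molecules gives -3.0 kcal/mol; computed: -3.2 kcal/mol; 0.2 kcal/mol apart, inside the count's margin of 2.0 kcal/mol. By the class's median, 12.1 kcal/mol less 16.3 kcal/mol, the estimate for this step is -4.2 kcal/mol: a gap of 1.0 kcal/mol to the computed -3.2 kcal/mol, outside the class's margin of 0.7 kcal/mol; the nearer estimate is the coarser one.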